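Which bonds in `C[C:1]#[N+:9][N-:2][C:6](c1ccncc1)=[O:7]>>C[c:1]1[n:9][n:2][c:6](-c2ccncc2)[o:7]1` have to be made, and which have to be broken? C1-O7 forms, and it is the one new bond; the drawing asks for no bond to be broken outright. As drawn, from left to right, this step is a ring closure of an N-acyl nitrile imine to a 1,3,4-oxadiazole.

That count alone settles little, so the drawing needs a closer reading. C1 carries the methyl group and is drawn triple to N9, which bears the positive charge. N2 bears the negative charge and is drawn single to C6. C6 carries the pyridine ring and is drawn double to O7. The product holds a five-membered ring of two carbons, two nitrogens and one oxygen. The carbon at one end of the chain has to reach the oxygen at the other end.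

What has to be known? First, whether a single saddle point connects the two structures, and how close the reacting atoms stand there. The calculation locates a saddle point with a single imaginary frequency of 230i cm-1. The two atoms show a C1-O7 distance of 2.31 Å at the transition state, and then a C1-O7 distance of 1.36 Å at the product end of the path.

How far has each bond moved by then? Charges are IAO charges and bond orders are Wiberg bond orders in the IAO basis, at B3LYP-D3(BJ)/def2-SVP. The new link shows a C1-O7 bond order of 0.21 at the transition state, and C1-O7 has made 16% of its change in bond order. Along the chain stand an N2-C6 bond order of 1.23, a C1-N9 bond order of 2.27 and a C6-O7 bond order of 1.59.

Does charge move between the two reacting atoms on the way? The calculation has C1 with a charge of 0.11 e at the reactant end of the path, beside O7 with a charge of -0.48 e. Next come C1 with a charge of 0.20 e at the transition state and O7 with a charge of -0.47 e.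

Where on the path does this structure lie? This is an early transition state, and along the path the bonds change in one stage.

How high is the climb, and where does the step end? Barriers are counted from the minimum at the reactant end of the path; unless something else is named they are given in electronic energy, in the gas phase, at ωB97X-D/def2-TZVP//B3LYP-D3(BJ)/def2-SVP. The climb comes out as a 6.8 kcal/mol barrier in electronic energy above the minimum at the reactant end of the path at ωB97X-D/def2-TZVP//B3LYP-D3(BJ)/def2-SVP in the gas phase. The step ends with a reaction energy of -36.8 kcal/mol in electronic energy between the minima at the two ends of the path at ωB97X-D/def2-TZVP//B3LYP-D3(BJ)/def2-SVP in the gas phase.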